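Which groups sit at the reacting atoms of `Brc1ccc([C@H:5]2[CH:7]=[CH:4][CH2:3][N:6]=[N:2]2)cc1>>Brc1ccc(/[CH:5]=[CH:7]\[CH:4]=[CH2:3])cc1.[N:6]#[N:2]`? C5 carries a para-bromophenyl group and one hydrogen, and it is a stereocentre as drawn. C3 carries two hydrogens. N2 and N6 carry no substituent: N2 is bonded to C5, N6 to C3, and the two nitrogens are joined by a double bond. The step drawn here, read from left to right, is a retro-Diels-Alder loss of dinitrogen from a 3,6-dihydropyridazine to a diene.

What stands on each side? On the left is one molecule, `Brc1ccc([C@H:5]2[CH:7]=[CH:4][CH2:3][N:6]=[N:2]2)cc1`, whose ring has six atoms, four of them carbon and two nitrogen. Its remaining links are C5 to C7 and C3 to C4, with a double bond between C7 and C4. On the right stand two molecules: the open-chain diene `[CH2:3]=[CH:4]/[CH:7]=[CH:5]\c1ccc(Br)cc1`, with the para-bromophenyl group at the C5 end and a methylene end at C3, and dinitrogen, `[N:6]#[N:2]`, made of N2 and N6.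

Which bonds are gone? C5-N2 breaks. C3-N6 breaks.

Which bonds are new? No pair of atoms apart in the reactant is bonded in the products. Between neighbours, C5-C7 rises to a double bond, C4-C3 rises to a double bond, and C7-C4 drops to a single bond. N6-N2 rises to a triple bond. Across C5-C7 the aryl group and C4 are drawn cis.

The comparison is of electronic energies in the gas phase; one set of geometries, optimised at B3LYP-D3(BJ)/def2-SVP, serves both levels; by reaction energy is meant the difference between the separate, relaxed molecules of the two sides.

The reaction energy of this step is -35.0 kcal/mol at B3LYP-D3(BJ)/def2-SVP, -38.7 kcal/mol at ωB97M-V/def2-TZVP; the shift is -3.7 kcal/mol.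

Within the class, over 345 counted steps, the shift has a median of -5.0 kcal/mol, eight of ten from -6.5 kcal/mol to -3.4 kcal/mol; this step is among those counted and lies inside that span.

For a further step in this class, the reaction energy at ωB97M-V/def2-TZVP is estimated as the one at B3LYP-D3(BJ)/def2-SVP less 5.0 kcal/mol, usually to within 1.6 kcal/mol, that span's farthest reach from its median; what the margin covers is the shift's spread among the counted steps, not the error of either level.

Applied to this step, the rule turns -35.0 kcal/mol into -40.0 kcal/mol (less 5.0 kcal/mol); the calculation at ωB97M-V/def2-TZVP has -38.7 kcal/mol; the difference, 1.3 kcal/mol, is inside the margin.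

How often such an estimate holds was counted on some computed cases of the class; for further cases it may hold less often.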